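Which bonds have to be made and which broken, named by their atom labels, in `Fc1ccc([C:8]#[N+:6][N-:2][C:3](c2ccccc2)=[O:7])cc1>>Fc1ccc(-[c:8]2[o:7][c:3](-c3ccccc3)[n:2][n:6]2)cc1`?

The step drawn here, read from left to right, is a ring closure of an N-acyl nitrile imine to a 1,3,4-oxadiazole.

What is new on the product side? One bond, C8-O7, joins the carbon at the nitrile end of the chain to the carbonyl oxygen. Between the same atoms of the chain, no bond is gone outright.

What is the molecule on the left? It is an open chain between two benzene rings, neutral as a whole and carrying two formal charges: plus on N6, minus on N2. C8 is triple-bonded to N6, and C3 is a carbonyl carbon, double-bonded to O7.

What is the molecule on the right? It is one molecule with no formal charges, and its new five-membered ring is made of two carbons, two nitrogens and one oxygen.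

What happens to the bonds already there? In a Kekulé drawing of the ring, C8-N6 drops from a triple to a double bond. C3-O7 drops to a single bond, and O7 now stands between two carbons. N2-C3 rises to a double bond, and the two formal charges are gone.

What sits at the reacting atoms? C8 carries the para-fluorophenyl group and C3 carries the phenyl group, on the left and on the right alike.

In this class one molecule becomes another; both reaction energies are taken between the reactant and the product, each at its lowest located minimum, the reactant side's energy being taken off the product side's; geometries, harmonic frequencies and energies are all computed at B3LYP-D3(BJ)/def2-SVP in the gas phase.

For this step the calculation gives a reaction energy of -32.7 kcal/mol in electronic energy and of -31.1 kcal/mol with zero-point energy: its correction is +1.6 kcal/mol.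

With the count of molecules unchanged no vibration is won from free motion or lost to it; each vibration holds zero-point energy even at absolute zero, and the correction comes from how stiff the vibrations are on either side.

Whatever the class, over 14,077 computed steps in which one molecule becomes another, the largest with 26 non-hydrogen atoms, the middle one of the corrections is 0.0 kcal/mol; four in five stay between -0.9 kcal/mol and +1.8 kcal/mol; without a class to go by, the estimate is the electronic reaction energy itself, give or take 1.8 kcal/mol.

For the 134 steps counted in this class alone the correction has a median of +1.6 kcal/mol and spans +1.5 kcal/mol to +1.9 kcal/mol in four cases of five; this step's own correction lies inside that range.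

The reaction energy with zero-point energy of a further step of this class is estimated by its electronic reaction energy plus 1.6 kcal/mol, the margin being 0.3 kcal/mol, that range's farthest reach from its median; the margins told here describe the correction's spread, not the reaction energy's accuracy.

On this step the coarser rule adds nothing: -32.7 kcal/mol against -31.1 kcal/mol computed, 1.6 kcal/mol apart, inside the coarser rule's margin of 1.8 kcal/mol.

The class's rule on this step: -32.7 kcal/mol plus 1.6 kcal/mol gives -31.1 kcal/mol, which is the computed value to the tenth; on this step the class's rule is the closer of the two. B3LYP-D3(BJ)/def2-SVP puts this step's electronic reaction energy too high: on the same geometries ωB97M-V/def2-TZVP gives -41.3 kcal/mol.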